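Groups on and next to the reacting atoms, read off the reaction as drawn: `C[C@H]1[C@@H](S(C)(=O)=O)[C@@H:8]2[C:7](=O)[O:1][C@H:2]1[CH:6]=[CH:3]2>>O=[C:7]=[O:1].C[C@H]1[C@@H](S(C)(=O)=O)[CH:8]=[CH:3][CH:6]=[CH:2]1`. As drawn, from left to right, this step is a retro-Diels-Alder loss of carbon dioxide from the bicyclic adduct of a 2-pyrone and an alkene. C8 carries one hydrogen, the carbonyl carbon C7 and the alkene carbon C3, and its remaining neighbour is the ring carbon bearing the methylsulfonyl group. C2 carries one hydrogen, the ester oxygen O1 and the alkene carbon C6, and its remaining neighbour is the ring carbon bearing the methyl group. Those two substituted ring carbons are bonded to each other. The carbocycle as drawn has six members, and the ester group spans it as a bridge of two atoms. The ring's one double bond lies between C3 and C6. Two bonds break: C8-C7 and C2-O1. C7 and O1 leave as carbon dioxide, with the carbonyl oxygen still on C7, and O1-C7 rises to a double bond. In the ring, C8-C3 rises to a double bond, C6-C2 rises to a double bond, and C3-C6 drops to a single bond. The other product is a cyclohexadiene. A barrier is counted from the reactant at its lowest located minimum; no structure was relaxed in a solvent model: each such model acts on the gas-phase geometries as they are; every barrier here is an electronic energy at B3LYP-D3(BJ)/def2-SVP. For this step a barrier of 29.3 kcal/mol in a conductor-like polarizable continuum model of acetonitrile stands beside one of 29.6 kcal/mol in the SMD (solvation model based on density) continuum model of acetonitrile: a change of +0.3 kcal/mol. Taking the 400 counted steps of the class together, the median of the shifts is +0.3 kcal/mol, and +0.1 kcal/mol to +0.4 kcal/mol is the span of eight in ten; this step, itself counted, lies within that span. Where a further step of this class comes in, the class's rule gives that step's barrier in the SMD model of acetonitrile as the one in the conductor-like model of acetonitrile plus 0.3 kcal/mol, in most cases within 0.2 kcal/mol (so far does the span reach from its median); the margin speaks of the shift alone and leaves open whether either model is right; at 0.2 kcal/mol the margin is over half of the median's 0.3 kcal/mol: the rule says which way the barrier shifts rather than how far. Put to this step, the rule gives 29.3 kcal/mol plus 0.3 kcal/mol, or 29.6 kcal/mol: to the tenth the barrier computed in the SMD model of acetonitrile; had nothing been added, 0.3 kcal/mol would lie between the two.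

How often such an estimate holds was counted on some computed cases of the class; for further cases it may hold less often.

On the same geometries the more reliable ωB97M-V/def2-TZVP puts this step's gas-phase barrier 7.1 kcal/mol higher than B3LYP-D3(BJ)/def2-SVP does.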